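In `O=[C:2]1[CH2:4][CH:1]=[C:9]1c1cccnc1` the carbonyl carbon C2 carries the oxygen and is bonded to the methylene carbon C4 on one side and to C9 on the other. C9 bears the pyridine ring and shares a double bond with C1, which holds one hydrogen and is bonded to C4. The reactant therefore has a four-membered ring of carbon atoms, and the pyridine ring stands on the ring atom next to the carbonyl group.

The two sides of the step, as drawn, are `O=[C:2]1[CH2:4][CH:1]=[C:9]1c1cccnc1>>O=[C:2]=[C:9](c1cccnc1)[CH:1]=[CH2:4]`. As drawn, from left to right, this step is an electrocyclic ring opening of a cyclobutenone to a vinylketene. Reading across the arrow, C2-C4 breaks. C2-C9 rises to a double bond. C1-C4 rises to a double bond. C9-C1 drops to a single bond. The oxygen stays on C2, and the pyridine ring stays on C9.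

The drawing leaves four questions open. How high is the barrier? From which point is it counted? What do other levels make of the same structures? What does a surrounding continuum do to it?

Height comes first, and any height needs its convention: the level is ωB97M-V/def2-TZVP//B3LYP-D3(BJ)/def2-SVP in the gas phase, the energies are given in electronic energy and a barrier is counted from the reactant at its lowest located minimum, unless something else is named. The step has a barrier of 29.1 kcal/mol at ωB97M-V/def2-TZVP//B3LYP-D3(BJ)/def2-SVP in the gas phase, in electronic energy, above the reactant at its lowest located minimum.

Now the starting point. So far the count has begun at the reactant's lowest minimum. The path also has a minimum at its reactant end, and that is a starting point of its own. Counting from there, the calculation finds a barrier of 29.1 kcal/mol at ωB97M-V/def2-TZVP//B3LYP-D3(BJ)/def2-SVP in the gas phase, in electronic energy, above the minimum at the reactant end of the path.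

Next, the levels, with the structures held as they are. Side by side, the barrier in electronic energy above the reactant at its lowest located minimum in the gas phase, always with the saddle point and the minima on both sides as optimised at B3LYP-D3(BJ)/def2-SVP, comes to 26.4 kcal/mol at B3LYP-D3(BJ)/def2-SVP, 26.9 kcal/mol at B3LYP-D3(BJ)/6-31G(d), 28.6 kcal/mol at M06-2X/6-311+G(d,p), 30.3 kcal/mol at M06-2X/6-31G(d) and 29.1 kcal/mol at ωB97M-V/def2-TZVP.

How far does each of these lie from the level that gave the geometries? Staying with the same functional, from B3LYP-D3(BJ)/def2-SVP to B3LYP-D3(BJ)/6-31G(d)//B3LYP-D3(BJ)/def2-SVP the barrier, counted from the reactant at its lowest located minimum, moves by 0.5 kcal/mol: the two values count as about the same; both barriers are in electronic energy in the gas phase. The next comparison starts from the same place: from B3LYP-D3(BJ)/def2-SVP to M06-2X/6-311+G(d,p)//B3LYP-D3(BJ)/def2-SVP the barrier, counted from the reactant at its lowest located minimum, rises by 2.2 kcal/mol; both barriers are in electronic energy in the gas phase. One comparison remains: from B3LYP-D3(BJ)/def2-SVP to M06-2X/6-31G(d)//B3LYP-D3(BJ)/def2-SVP the barrier, counted from the reactant at its lowest located minimum, rises by 3.9 kcal/mol; both barriers are in electronic energy in the gas phase.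

Last comes the continuum, with two models for each of two solvents. The barrier, counted from the reactant at its lowest located minimum, moves by 1.0 kcal/mol on the way from the gas phase into a conductor-like polarizable continuum model of acetonitrile, at B3LYP-D3(BJ)/def2-SVP, in electronic energy: the two values count as about the same. With the second model, the barrier, counted from the reactant at its lowest located minimum, rises by 1.7 kcal/mol on the way from the gas phase into the SMD (solvation model based on density) continuum model of acetonitrile, at B3LYP-D3(BJ)/def2-SVP, in electronic energy. The other solvent comes next: the barrier, counted from the reactant at its lowest located minimum, moves by 0.5 kcal/mol on the way from the gas phase into a conductor-like polarizable continuum model of toluene, at B3LYP-D3(BJ)/def2-SVP, in electronic energy: the two values count as about the same. Its second model gives this: the barrier, counted from the reactant at its lowest located minimum, rises by 1.4 kcal/mol on the way from the gas phase into the SMD (solvation model based on density) continuum model of toluene, at B3LYP-D3(BJ)/def2-SVP, in electronic energy.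

Where does the step lead? It ends at `[CH2:4]=[CH:1][C:9](=[C:2]=O)c1cccnc1`, an open chain with the pyridine ring on C9.

The step carries a 1.8 kcal/mol reaction energy at B3LYP-D3(BJ)/def2-SVP in the gas phase, in electronic energy, between the minima at the two ends of the path.

The calculation finds a 3.1 kcal/mol reaction energy at ωB97M-V/def2-TZVP//B3LYP-D3(BJ)/def2-SVP in the gas phase, in electronic energy, between the minima at the two ends of the path.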